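`C[C:5](=[O:2])[CH:1]=[C:4]=[O:8].C1C[C:6](=[O:7])C1`

A methyl group sits on C5 in `C[C:5](=[O:2])[CH:1]=[C:4]=[O:8]`. C5 also bears the ketone oxygen O2, and C1 links it to the ketene carbon C4, which carries O8. The second partner, `C1C[C:6](=[O:7])C1`, is a ketone in a four-membered ring. Its carbonyl group is made up of C6 and O7.

The reaction as drawn is `C[C:5](=[O:2])[CH:1]=[C:4]=[O:8].C1C[C:6](=[O:7])C1>>C[C:5]1=[CH:1][C:4](=[O:8])[O:7][C:6]2(CCC2)[O:2]1`. As drawn, from left to right, this step is a [4+2] cycloaddition of an alpha-oxoketene with a carbonyl compound to a 1,3-dioxin-4-one. Two bonds form, O2-C6 and C4-O7. In the same step C5-C1 rises to a double bond, O2-C5 drops to a single bond, C1-C4 drops to a single bond and C6-O7 drops to a single bond.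

The forecaster reasoned that C4 would be very electron poor next to the acyl group and that O7 would attack it first. It reasoned that C6 would be an electrophile as well, so O2 could bond to it only once charge had built up on that side. The forecaster concluded that C4-O7 would change before O2-C6. The forecaster pictured one transition state and a path in two stages, with O2-C6 closing in the second stage. The saddle should come with C4-O7 made in good part and the ring still open, and the forecaster concluded that it would sit in a central position. The forecaster assumed that the ring ketone would be a good partner at C6, and it guessed a definite height for the barrier.

Now to the calculation. The level is B3LYP-D3(BJ)/def2-SVP in the gas phase and the energies are given in electronic energy, unless something else is named; a barrier is counted from the complex of the two partners. Bond orders are Wiberg bond orders in the IAO basis and charges are IAO charges.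

The pairs to watch are O2 with C6 and C4 with O7. 3% into the stretch of the path in which the bonds change, the electronic energy at B3LYP-D3(BJ)/def2-SVP in the gas phase stands at 4.6 kcal/mol above the complex of the two partners; O2-C6 is 2.51 Å long (bond order 0.04), C4-O7 is 2.36 Å long (0.08).

Where does the transition state lie? The transition state comes at 43% of the stretch of the path in which the bonds change. The blind forecast that the transition state would be central does not hold: the two forming bonds have made 24% of their change in bond order at the transition state, on average: by that measure (under 40% early, over 60% late) it is early; where it lies on the way, in per cent of the stretch, is another measure.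

Do C4-O7 and O2-C6 change together or one after the other? C4-O7 is half changed at 58% of the stretch of the path in which the bonds change, and O2-C6 is half changed at 70% of that stretch. The blind forecast that C4-O7 would change before O2-C6 along the path has the numbers leaning for it: they put C4-O7 ahead, though not by enough on every measure for a firm call.

How many stages does the path have? The forecast that the path would run in two stages does not hold: the path has a single stage.

Now the pairs O2 with C6 and C4 with O7 once more. 49% into the stretch of the path in which the bonds change, the electronic energy at B3LYP-D3(BJ)/def2-SVP in the gas phase stands at 6.0 kcal/mol above the complex of the two partners; O2-C6 is 2.15 Å long (bond order 0.20), C4-O7 is 1.85 Å long (0.38). The point at 49% of that stretch is not the path's end: its energy stands 27.6 kcal/mol above the minimum at the product end of the path. The calculation gives a -21.6 kcal/mol reaction energy in electronic energy between the minima at the two ends of the path at B3LYP-D3(BJ)/def2-SVP in the gas phase.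

How high is the climb? The climb comes out as a barrier in electronic energy above the complex of the two partners at ωB97M-V/def2-TZVP//B3LYP-D3(BJ)/def2-SVP in the gas phase that comes to 9.6 kcal/mol. Beside it stands a barrier in electronic energy above the complex of the two partners at B3LYP-D3(BJ)/def2-SVP in the gas phase that comes to 6.2 kcal/mol. The blind forecast of 14.0 kcal/mol for the barrier in electronic energy above the complex of the two partners at B3LYP-D3(BJ)/def2-SVP in the gas phase was 7.8 kcal/mol too high.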